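Start with the groups around the reacting atoms in `C[C:1]#[N+:6][CH-:3][C:7](C1CC1)=[C:9](C)[CH3:8]>>C/[CH:1]=[N:6]/[CH:3]=[C:7](/C1CC1)[C:9](C)=[CH2:8]`. The step drawn here, read from left to right, is a [1,6] shift of hydrogen from a methyl group, cis to the dipole on the far carbon of the vinyl group, to the nitrile carbon of a C-vinyl nitrile ylide, giving a 2-azatriene. On the left, C1 carries a methyl group and is triply bonded to the positively charged nitrogen N6. N6 is joined to C3, a carbon with one hydrogen and the formal negative charge. C3 is bonded to C7, which bears a cyclopropyl group and is double-bonded to C9. C9 holds two methyl groups, and one of them, C8, supplies the migrating hydrogen H8. The H8-C8 bond breaks and the H8-C1 bond forms. In the product, C1 bears the former H8 beside its methyl group and is double-bonded to a nitrogen that now carries no formal charge. C8-C9 rises to a double bond, which leaves C8 as a methylene end. C7-C3 also rises to a double bond, and C9-C7 drops to a single bond. Both barriers are electronic energies in the gas phase, counted from the reactant at its lowest located minimum, on geometries from B3LYP-D3(BJ)/def2-SVP. The barrier of this step: 11.9 kcal/mol at B3LYP-D3(BJ)/def2-SVP; 13.3 kcal/mol at B3LYP-D3(BJ)/def2-TZVP; the move, +1.4 kcal/mol. The class's own record, 166 steps computed alike: a median move of +1.4 kcal/mol, eight of ten from +1.1 kcal/mol to +1.7 kcal/mol: this step lies inside that span. For a next step of this class computed alike, add the class's median to its barrier at B3LYP-D3(BJ)/def2-SVP and allow 0.3 kcal/mol either way for the barrier at B3LYP-D3(BJ)/def2-TZVP: of the steps counted, eight of ten or more bear that out. Before anything is added, this step's two barriers stand 1.4 kcal/mol apart; the sum comes to 13.3 kcal/mol with the median, 0.0 kcal/mol away: within the allowance. The 166 steps counted do not include this step.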